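In the reaction `O=[C:8]=[C:7](F)F.COC(=O)[C:9]#[C:1]C>>COC(=O)[C:9]1=[C:1](C)[C:8](=O)[C:7]1(F)F`, the left side holds two molecules. In the first, C8 carries the oxygen and a double bond to C7, and C7 carries two fluorines. In the second, C1 and C9 share a triple bond; C1 carries a methyl group and C9 carries the methyl ester group. On the right, these carbons stand in one ring. The step drawn here, read from left to right, is a [2+2] cycloaddition of a ketene with an alkyne to a cyclobutenone.

Read across the arrow, the labels show two bonds that form. C7-C9 joins the carbon with the two fluorines to the carbon with the ester group, and C8-C1 joins the carbon with the oxygen to the carbon with the methyl group. The drawn product has a four-membered ring. C7-C8 drops to a single bond. C1-C9 is the triple bond on the left side and the ring double bond on the right side. In the ring, C7 sits between C8 and C9, and C1 also sits between C8 and C9. C8 keeps its oxygen, C7 keeps both fluorines, and the ester and methyl groups stay on C9 and C1.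

For the bonds, bond orders are Wiberg bond orders in the IAO basis and charges are IAO charges. The energies of this path use the setting, unless another is named: electronic energy, B3LYP-D3(BJ)/def2-SVP, the gas phase, with a barrier measured from the complex of the two partners. The drawing leaves three matters open: the height of the barrier, the place of the transition state, and the order in which C7-C9 and C8-C1 change.

How high is the barrier? The calculation finds a barrier that comes to 11.1 kcal/mol above the complex of the two partners, in electronic energy at B3LYP-D3(BJ)/def2-SVP in the gas phase. Beside it stands a barrier that comes to 13.2 kcal/mol above the complex of the two partners, in electronic energy at ωB97M-V/def2-TZVP//B3LYP-D3(BJ)/def2-SVP in the gas phase. The path runs in two stages through a single transition state, with no minimum between them.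

Where does the transition state lie? Judged by how far the bond changes have come at the transition state, 21% on average (under 40% early, over 60% late), the transition state is early; the per cent of the stretch says where it lies on the way, which is another measure.

Do C7-C9 and C8-C1 change together, or one after the other? Along the path C7-C9 lags behind C8-C1. In figures, C8-C1 is half changed at 20% of the stretch of the path in which the bonds change, and C7-C9 is half changed at 69% of that stretch.

Attention goes to C8 and C1, where the point at 25% of the stretch of the path in which the bonds change has an electronic energy at B3LYP-D3(BJ)/def2-SVP in the gas phase of 7.6 kcal/mol above the complex of the two partners, with 2.67 Å for C7-C9 (bond order 0.20), 1.63 Å for C8-C1 (0.69). Attention then goes to C7 and C9, where the point at 99% of that stretch has an energy of -34.4 kcal/mol, with 1.63 Å for C7-C9 (bond order 0.88), 1.49 Å for C8-C1 (0.98).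

At 99% of that stretch the path is not yet at its end: the energy there lies 33.9 kcal/mol above the minimum at the product end of the path. The step has a reaction energy of -68.3 kcal/mol between the minima at the two ends of the path, in electronic energy at B3LYP-D3(BJ)/def2-SVP in the gas phase.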